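`COc1cccc([C@@H:9]2[CH:2]=[CH:7][CH2:5]2)c1>>COc1cccc(/[CH:9]=[CH:2]/[CH:7]=[CH2:5])c1`

`c1ccc(C[C@H:9]2[CH:2]=[CH:7][CH2:5]2)cc1>>c1ccc(C/[CH:9]=[CH:2]/[CH:7]=[CH2:5])cc1`

The two reactions drawn here belong to one class: read from left to right, each is an electrocyclic ring opening of a cyclobutene.

The 3-methoxyphenyl member and the benzyl member have the same core and open it the same way. Each starting molecule is a cyclobutene, a ring of four carbons with one double bond, and it carries one substituent. Going round the ring, the atoms are C9, C2, C7 and C5: C2 and C7 share the double bond, C5 is a methylene, and C9 holds the substituent and one hydrogen. Nothing else on the ring is substituted. The one bond that breaks is C9-C5, and that opens the ring. C2-C7 drops to a single bond. C9-C2 rises to a double bond, and so does C7-C5.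

The one change between the two molecules lies in the substituent on C9, an atom that loses a bond in the opening. In the 3-methoxyphenyl member, C9 is bonded directly to a benzene ring, with a methoxy group meta to that link. In the benzyl member, a methylene links C9 to a plain phenyl ring, which stands one carbon away from C9. The benzene ring of each substituent comes through unchanged as drawn. Each product is an open-chain diene that ends in C5 as a terminal methylene, with the substituent on C9 trans to C7 across the new double bond.

The geometries come from the gas phase for both media; the numbers compared are electronic energies at B3LYP-D3(BJ)/def2-SVP; for either member a barrier is the height above the reactant at its lowest located minimum; no lower barrier is named where the two lie within 1.0 kcal/mol.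

In the gas phase one finds a barrier of 27.3 kcal/mol for the 3-methoxyphenyl member and of 33.4 kcal/mol for the benzyl member: the two lie 6.1 kcal/mol apart, and the 3-methoxyphenyl member has the lower barrier.

The 3-methoxyphenyl member's barrier stands at 27.3 kcal/mol and the benzyl member's at 33.2 kcal/mol in a conductor-like polarizable continuum model of toluene: the 3-methoxyphenyl member has the lower barrier, by 5.9 kcal/mol.

With the change of medium the 3-methoxyphenyl member's barrier moves by 0.0 kcal/mol and the benzyl member's by -0.2 kcal/mol; the gap, the benzyl member's barrier less the 3-methoxyphenyl member's, goes from +6.1 kcal/mol to +5.9 kcal/mol: a move of 0.2 kcal/mol.

For the 177 pairs counted in this class, which 120 reactions make up, by size, the median move is 0.1 kcal/mol for a barrier and 0.1 kcal/mol for a gap, and eight gaps of ten move by 0.2 kcal/mol or less; 110 of the pairs have a gap that is called in the gas phase: in the conductor-like model of toluene the order is kept in 108 of these, turned round in none and too close to call in 2; this pair is one of those counted.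

If a further pair of this class is in question, take the gap in the gas phase as the estimate of the gap in the conductor-like model of toluene, usually to within 0.2 kcal/mol; the barriers themselves move no further in this class: 0.1 kcal/mol in the median against 0.1 kcal/mol; how true the continuum model is lies outside these numbers.

Worked on this pair: a move of 0.2 kcal/mol, within the allowance of 0.2 kcal/mol; the order of the two holds, with the 3-methoxyphenyl member the lower in the gas phase as in the conductor-like model of toluene.

How often such an estimate holds was counted on some computed cases of the class; for further cases it may hold less often.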